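Take the bonds that have to be made and broken, and read them off the reaction as drawn: `COc1ccc(/[C:4](=[N:8]\C)[O:7][C:9](C)=O)cc1>>COc1ccc([C:4]([N:8](C)[C:9](C)=O)=[O:7])cc1`. As drawn, from left to right, this step is a Mumm rearrangement.

Which bond is new? N8-C9 forms. Which bond is lost? O7-C9 breaks. Two further bonds change their order: C4-O7 rises to a double bond, and C4-N8 drops to a single bond. Four labelled atoms take part, then: C4, N8, O7 and C9.

What is the reactant? Start at C4, the carbon that holds the molecule's three arms. C4 carries a benzene ring, and that ring has a methoxy group at the position para to C4. C4 is also double-bonded to N8 and single-bonded to O7. N8 bears a methyl group. O7 links C4 to C9, and C9 is the carbonyl carbon of an acetyl group: it bears a methyl group and a doubly bonded oxygen that has no label.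

How many molecules take part? One stands on each side of the arrow, and the two are isomers. What travels? The acetyl group passes from O7 to N8 as a unit, and C9 keeps its methyl group and its carbonyl oxygen. The benzene ring, the methoxy group and the methyl group on N8 stay as they are.

What is new in the product? C4 is now a carbonyl carbon with O7 as its oxygen, and N8 bears three carbons: C4, C9 and its methyl group. N8 is bonded to two carbonyl carbons.

Counted from the reactant at its lowest located minimum: electronic energies, gas phase, geometries from B3LYP-D3(BJ)/def2-SVP throughout. This step's barrier is 16.6 kcal/mol at B3LYP-D3(BJ)/def2-SVP and 18.9 kcal/mol at ωB97M-V/def2-TZVP: it moves by +2.3 kcal/mol. Over 39 steps of the class, computed alike, that change has a median of +1.9 kcal/mol; its middle eight tenths run from +0.8 kcal/mol to +2.7 kcal/mol: this step lies inside that span. Add the class's median to a barrier at B3LYP-D3(BJ)/def2-SVP: in eight of ten or more of these steps the sum lay within 1.1 kcal/mol of the barrier at ωB97M-V/def2-TZVP; on a next step of the class allow for as much. On this step itself 16.6 kcal/mol with the median added gives 18.5 kcal/mol, 0.4 kcal/mol from the 18.9 kcal/mol at ωB97M-V/def2-TZVP: within that allowance.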